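I start with what sits on the reacting atoms in `O=[C:5]=[CH:8]F.CC[CH:6]=[O:9]>>CC[C@@H:6]1[C@H:8](F)[C:5](=O)[O:9]1`. On the left stands a ketene with a fluorine on its end carbon. C8 is that end carbon: it bears the fluorine and one hydrogen, and it is double-bonded to C5. C5 bears no hydrogen; it sits between C8 and the ketene oxygen, with a double bond to each. The other partner is propanal. Its aldehyde carbon, C6, bears the ethyl group and one hydrogen, and O9 is the aldehyde oxygen, double-bonded to C6 and carrying nothing else.

Now read the product, `CC[C@H:6]1[O:9][C:5](=O)[C@H:8]1F`. It holds a four-membered ring of three carbons and one oxygen. Going round that ring from the carbon with the ethyl group, the atoms are C6, C8, C5 and O9, and O9 is joined back to C6. Each partner gives two atoms to the ring. Two bonds must form to get there: C8-C6 and C5-O9. The double bond between C8 and C5 and the double bond of the aldehyde both appear as single bonds in the ring. C5 keeps its double bond to the ketene oxygen on both sides of the arrow, so the ring is a lactone. The ethyl group stays on C6 and the fluorine stays on C8. C6 and C8 are the two stereocentres of the product, and the drawing fixes one configuration at each.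

Energies are electronic, at B3LYP-D3(BJ)/def2-SVP; the barrier is counted from the complex of the two partners; each number in a solvent rests on single points at the gas-phase geometries and is set against the gas phase; 0.5 kcal/mol or less counts as about the same. The calculation finds a barrier of 18.5 kcal/mol in the gas phase. The conductor-like model lowers the barrier by 1.8 kcal/mol in acetonitrile and lowers it by 0.9 kcal/mol in toluene. The ethyl group and the fluorine stand on neighbouring ring carbons in the product as drawn. SMD lowers the barrier by 2.1 kcal/mol in acetonitrile and lowers it by 1.0 kcal/mol in toluene. The conductor-like model and SMD lie within 0.5 kcal/mol of each other in the barrier, for each solvent. Charges are IAO charges. The labelled atoms are C5 and C8 of the ketene and C6 and O9 of the aldehyde: C8-C6 forms, C5-O9 forms, C8-C5 drops to a single bond and C6-O9 drops to a single bond. At the transition state the labelled atoms bear 0.15 e less charge, signs aside, than at the reactant end of the path. Take 100 steps computed alike whose labelled atoms bear over 0.10 e less charge, signs aside, at the transition state: acetonitrile in the conductor-like model lowers the barrier in 31 of them, leaves it about the same in 36 and raises it in 33; this step is among the 31 with the lower barrier; in SMD acetonitrile lowers this step's barrier.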